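I start with what is drawn. The diene is `[CH2:7]=[CH:8][C:9](=[CH2:2])Cl`. A chlorine sits on C9, and the ends C2 and C7 are plain methylene carbons. The partner is `O=C1[CH:5]=[CH:4]CO1`, a five-membered lactone. C5 stands next to the carbonyl carbon. C4 stands next to the ring methylene that leads to the ring oxygen.

Now the bonds. C7-C5 forms. C2-C4 forms. C8-C9 rises to a double bond. C7-C8 drops to a single bond, C9-C2 drops to a single bond, and C5-C4 drops to a single bond. The reacting atoms form a ring of six at the transition state, and the approach is endo. I end at `O=C1OC[C@H]2CC(Cl)=CC[C@@H]12`.

How high is the climb? The forecaster reasoned that the chlorine would perturb the diene only weakly. It reasoned that the ester carbonyl should ease the addition compared with a bare alkene, but that a ring alkene would react less readily than an open acrylate. For the energy of reaction, the forecaster argued that trading pi bonds for sigma bonds should release much energy, and that the fused product would carry hardly any penalty.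

I fix my convention: energies are given in electronic energy at ωB97M-V/def2-TZVP//B3LYP-D3(BJ)/def2-SVP in the gas phase, unless something else is named, and a barrier is counted from the separated molecules. At the saddle point I find a 19.8 kcal/mol barrier in electronic energy above the separated molecules at ωB97M-V/def2-TZVP//B3LYP-D3(BJ)/def2-SVP in the gas phase. On the height of the climb, the blind forecast of 19.0 kcal/mol for the barrier in electronic energy above the separated molecules at ωB97M-V/def2-TZVP//B3LYP-D3(BJ)/def2-SVP in the gas phase was 0.8 kcal/mol too low, which counts as a hit. The product side comes out with a -44.7 kcal/mol reaction energy in electronic energy between the separate, relaxed molecules of the two sides at ωB97M-V/def2-TZVP//B3LYP-D3(BJ)/def2-SVP in the gas phase. The blind forecast of -36.0 kcal/mol for the reaction energy in electronic energy between the separate, relaxed molecules of the two sides at ωB97M-V/def2-TZVP//B3LYP-D3(BJ)/def2-SVP in the gas phase was 8.7 kcal/mol too high.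

Same geometries, other levels next: the barrier in electronic energy above the separated molecules in the gas phase, always with the saddle point and the minima on both sides as optimised at B3LYP-D3(BJ)/def2-SVP, comes to 12.5 kcal/mol at B3LYP-D3(BJ)/def2-SVP, 16.9 kcal/mol at M06-2X/6-311+G(d,p), 11.0 kcal/mol at PBE0-D3(BJ)/def2-SVP and 19.8 kcal/mol at ωB97M-V/def2-TZVP. Against the geometry's own level I note two shifts. One: in electronic energy in the gas phase, the change from B3LYP-D3(BJ)/def2-SVP to M06-2X/6-311+G(d,p)//B3LYP-D3(BJ)/def2-SVP raises the barrier, counted from the separated molecules, by 4.4 kcal/mol. The other: in electronic energy in the gas phase, the change from B3LYP-D3(BJ)/def2-SVP to PBE0-D3(BJ)/def2-SVP//B3LYP-D3(BJ)/def2-SVP lowers the barrier, counted from the separated molecules, by 1.5 kcal/mol.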